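`C[C:10](Cl)=[CH2:1].FC(F)(F)c1cccc([C:7](=[O:8])[O:4][OH:3])c1>>C[C@:10]1(Cl)[CH2:1][O:3]1.FC(F)(F)c1cccc([C:7]([OH:8])=[O:4])c1`

`C[C:10]([N+](=O)[O-])=[CH2:1].FC(F)(F)c1cccc([C:7](=[O:8])[O:4][OH:3])c1>>C[C@@:10]1([N+](=O)[O-])[CH2:1][O:3]1.FC(F)(F)c1cccc([C:7]([OH:8])=[O:4])c1`

The two reactions drawn here belong to one class: read from left to right, each is an epoxidation of an alkene by a peracid (the Prilezhaev reaction).

Both reactions use one oxidant, a peracid whose benzene ring carries a trifluoromethyl group meta to the peroxy acid group. In that group C7 is double-bonded to O8 and single-bonded to O4, O4 is bonded to O3, and O3 bears H3. The alkene partner in both has a C1-C10 double bond: C1 is a methylene end, and C10 carries a methyl group and one further group. In both members three bonds form, C1-O3, C10-O3 and H3-O8, and two break, O3-H3 and O3-O4. Within the alkene, C1-C10 drops to a single bond. Within the peracid, C7-O8 drops to a single bond and O4-C7 rises to a double bond. The one group that is changed is the group on C10: a chlorine atom in the chloro member, and a nitro group, bonded through its nitrogen, in the nitro member. It sits directly on a reacting atom, one that gains a bond to O3, and it stays on C10. The products of the chloro member are an epoxide, a three-membered ring of C1, C10 and O3 with the methyl group and chlorine on C10, and meta-trifluoromethylbenzoic acid, in which O4 is now the carbonyl oxygen and O8 bears the former H3. The nitro member gives the corresponding epoxide with the nitro group on C10, and the same acid.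

Both media use one set of geometries, optimised in the gas phase; a gap is called only where it is larger than 1.0 kcal/mol; the numbers compared are electronic energies at B3LYP-D3(BJ)/def2-SVP; for either member a barrier is the height above the separated molecules. The barriers in the gas phase are 12.2 kcal/mol for the chloro member and 15.6 kcal/mol for the nitro member; the chloro member's is the lower by 3.4 kcal/mol. In a conductor-like polarizable continuum model of acetonitrile, the chloro member has a barrier of 10.0 kcal/mol and the nitro member one of 14.8 kcal/mol; between the two lies a gap of 4.8 kcal/mol, the chloro member being the lower. The barriers move by -2.2 kcal/mol for the chloro member and by -0.8 kcal/mol for the nitro member between the gas phase and the conductor-like model of acetonitrile; the gap, the nitro member's barrier less the chloro member's, goes from +3.4 kcal/mol to +4.8 kcal/mol: a move of 1.4 kcal/mol. Taking the counted pairs of the class together, 539 pairs of 397 reactions, the sizes of the moves have these medians: 1.7 kcal/mol for a barrier, 0.5 kcal/mol for a gap; for eight of ten gaps the move is 1.3 kcal/mol or less; where the gap is called in the gas phase, in 380 pairs, the order holds in the conductor-like model of acetonitrile in 320, turns in 3 and is too close to call in 57; this pair is among those counted. Turning to a further pair of the class, carry the gap over from the gas phase to the conductor-like model of acetonitrile unchanged and allow 1.3 kcal/mol, which covers eight cases of ten; against a gap's 0.5 kcal/mol, a barrier's own median move is 1.7 kcal/mol: twice as much or more; how true the continuum model is lies outside these numbers. For this pair the gap's move is 1.4 kcal/mol: beyond the 1.3 kcal/mol that covers eight cases of ten; the order of the two holds, with the chloro member the lower in the gas phase as in the conductor-like model of acetonitrile.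

How often such an estimate holds was counted on some computed cases of the class; for further cases it may hold less often.

B3LYP-D3(BJ)/def2-SVP puts the gas-phase barriers too low. On the same geometries ωB97M-V/def2-TZVP gives gas-phase barriers of 24.0 kcal/mol for the chloro member and 28.4 kcal/mol for the nitro member, though it may overshoot there.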